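The bonds to make and to break in `[C-:4]#[O+:8].C=C(C)[C:3](=C)[NH:9]N>>C=C(C)[C:3](=C)[C:4](=[O:8])[NH:9]N` all meet at C3, C4 and N9. The steps classed with this one are steps that start from two molecules, taken from a public data set and computed anew; they share one pattern of bonds with it: a carbon-carbon bond forms, a carbon-nitrogen bond forms, a carbon-nitrogen bond breaks and a carbon-oxygen triple bond becomes a double bond. The sorting looks at the changing bonds and at which of them share an atom, at nothing beyond in the molecules; the members hold up to 10 non-hydrogen atoms.

One partner is carbon monoxide, `[C-:4]#[O+:8]`: C4 is triple-bonded to O8, with a formal negative charge on C4 and a formal positive charge on O8. The other partner, `C=C(C)[C:3](=C)[NH:9]N`, is a diene carrying a hydrazine chain. C3 is an alkene carbon with a methylene end on its double bond; its other two neighbours are N9 and the carbon of an isopropenyl group, a carbon bearing a methyl group and a second methylene end. N9 bears one hydrogen and a terminal amino nitrogen. C4-C3 forms and N9-C4 forms. N9-C3 breaks, and C4-O8 drops to a double bond. At the saddle point C3, C4 and N9 form a ring of three atoms, with O8 outside it. The product, `C=C(C)[C:3](=C)[C:4](=[O:8])[NH:9]N`, is a hydrazide: C4 is now a carbonyl carbon bearing C3 and N9, and C3 bears C4 where it bore N9.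

The geometries come from B3LYP-D3(BJ)/def2-SVP; the barriers, electronic energies in the gas phase, count from the separated molecules. Between B3LYP-D3(BJ)/def2-SVP and ωB97M-V/def2-TZVP this step's barrier moves by +7.9 kcal/mol: from 75.0 kcal/mol to 82.9 kcal/mol. That move has a median of +8.7 kcal/mol in its class (68 steps computed alike) and runs from +6.4 kcal/mol to +11.5 kcal/mol in eight of ten: this step lies inside that span. An estimate for a next step of the class computed alike: its barrier at B3LYP-D3(BJ)/def2-SVP and the class's median on top, 2.8 kcal/mol either way, for the barrier at ωB97M-V/def2-TZVP; eight of ten or more of the counted steps bear that out. With nothing added this step's barriers at B3LYP-D3(BJ)/def2-SVP and at ωB97M-V/def2-TZVP lie 7.9 kcal/mol apart; the class's median added gives a sum of 83.7 kcal/mol, 0.8 kcal/mol away: within the allowance. This step belongs to the 68 steps counted.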